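I begin with what the forecaster had in hand. It had the two drawn structures, the list of bonds that change, and the questions. It had no number of any kind. I put myself in the same seat and read the drawing.

The reactant is `C=[C:5]=[N:2][C:6](N)(O)[C:9](C)=O`. N2 sits between C5 and C6. C6 bears an amino group, a hydroxyl group and the acetyl carbon C9. The product is `C=[C:5](/[N:2]=[C:6](\N)O)[C:9](C)=O`. There the acetyl carbon sits on C5.

I list the changes. C6-C9 breaks. C9-C5 forms. Between reactant and product the drawn double bond at N2 changes sides. The atoms C6, N2, C5 and C9 make a ring of four atoms at the transition state. That much anyone can read off the drawing.

Now the forecaster's reasoning. The forecaster pictured the acetyl carbon bridging the two carbons on either side of N2. It reasoned that the empty orbital on the carbonyl carbon could take up electron density from the breaking bond while the new bond forms. The forecaster thought the amino and hydroxyl groups would steady positive character on C6 as the breaking bond lengthens. It reasoned that the same two groups would push electron density through N2 onto C5. The forecaster expected a strong driving force as well. The forecaster concluded that the barrier should be moderate for a shift through a four-membered ring.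

On the geometry the forecaster argued in two directions. It reasoned that the driving force should pull the transition state toward the reactant side, so the forming bond should be somewhat the longer of the two. It also reasoned that the tight ring would keep both distances of like size. The forecaster judged the transition state to be central.

I commit to that retelling and turn to the calculation.

The energies are electronic energies at B3LYP-D3/TZVP in the gas phase, each side as the set optimised it: the energies and the saddle point come from the RGD1 data set, which assigned the saddle point to this reaction with a trained classifier and reports no path followed from it at a DFT level. Ours are the bond orders (Wiberg, IAO basis) and the IAO charges, at B3LYP-D3(BJ)/def2-SVP on the set's geometries.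

Geometry comes before energy. At the saddle point the calculation gives lengths of 2.03 Å for C9-C5 and 2.01 Å for C6-C9 at the transition state. The bond orders are my next stop, where the calculation gives a bond order of 0.39 for C9-C5 and a bond order of 0.37 for C6-C9. On how far each has come: C9-C5 has made 41% of its change in bond order, and C6-C9 has made 58% of its change in bond order. For the pair as one figure: the two forming and breaking bonds have made 49% of their change in bond order on average.

Now the two bonds at N2. The calculation gives a bond order of 1.19 for C6-N2 and a bond order of 1.45 for C5-N2.

Then the charges, where the calculation puts 0.35 e on C9, 0.35 e on C6 and 0.04 e on C5.

Now the energies. The calculation gives a barrier above the reactant that comes to 68.9 kcal/mol. For the step as a whole it gives a reaction energy of -19.2 kcal/mol. For the way back it gives a reverse barrier of 88.1 kcal/mol above the product.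

I go through the items one by one. On the forming bond: the blind forecast of 2.15 Å for C9-C5 at the transition state came out 0.12 Å too long, which counts as a hit. On the breaking bond: the forecast of 1.95 Å for C6-C9 came out 0.06 Å too short, which counts as a hit. On the place of the saddle point: the blind forecast that the transition state would be central holds: the saddle point is central. On the height: the blind forecast of 32.0 kcal/mol for the barrier came out 36.9 kcal/mol too low.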